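Notes to self on the nitrous oxide plus N-allyl maleimide cycloaddition: `[N-:7]=[N+:1]=[O:4].O=C1C=CC(=O)N1C[CH:5]=[CH2:6]>>O=C1C=CC(=O)N1C[C@H:5]1[O:4][N:1]=[N:7][CH2:6]1`.

Start with what sits where. The small partner `[N-:7]=[N+:1]=[O:4]` is a chain of three atoms, with N1 in the middle carrying the formal positive charge, N7 at one end carrying the formal negative charge, and O4 at the other end. The other partner `O=C1C=CC(=O)N1C[CH:5]=[CH2:6]` has a terminal alkene, C5 and C6. C6 is the methylene end and bears only hydrogens. C5 bears one hydrogen and a methylene group that links it to the imide nitrogen. That nitrogen belongs to a five-membered ring with two carbonyl groups and a carbon-carbon double bond of its own. The ring alkene carries no labels and is the same in the product `O=C1C=CC(=O)N1C[C@H:5]1[O:4][N:1]=[N:7][CH2:6]1`, so the allyl alkene is the one that reacts.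

Now the bonds. O4-C5 forms and N7-C6 forms, so two new bonds join the ends of the three-atom chain to the two alkene carbons. C5-C6 drops to a single bond. O4-N1 drops to a single bond as well. In the product, C5 is a stereocentre bonded to O4, and C6 is a methylene group bonded to N7. The reacting atoms form a ring of five atoms at the transition state.

Questions to carry along the path. Where in the stretch of bond change does the transition state lie? Do the bonds change in a single go or in separate phases? How high is the barrier? What do the two new bonds look like at the top and near the product end?

Conventions, said once: the bond orders are of Wiberg's kind, in the IAO basis and the charges are IAO charges. For the energies, barriers are counted from the complex of the two partners; unless something else is named they are given in electronic energy, in the gas phase, at B3LYP-D3(BJ)/def2-SVP.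

On the shape of the path, along the path the bonds change in one stage. As for the location of the top, judged by how far the bond changes have come, the transition state is central.

Now look at the saddle point itself, and at the two contacts between the partners there: at 46% of the stretch of the path in which the bonds change the electronic energy at B3LYP-D3(BJ)/def2-SVP in the gas phase is 27.5 kcal/mol above the complex of the two partners, with O4-C5 at 2.09 Å (bond order 0.33), N7-C6 at 1.99 Å (0.46).

For each new bond there is also a midpoint marker. O4-C5 is half changed at 59% of the stretch of the path in which the bonds change. N7-C6 is half changed at 49% of that stretch.

That saddle point energy is the path's own barrier: the calculation finds a barrier in electronic energy above the complex of the two partners at B3LYP-D3(BJ)/def2-SVP in the gas phase that comes to 27.5 kcal/mol. A single-point check on the same geometries yields a barrier in electronic energy above the complex of the two partners at ωB97M-V/def2-TZVP//B3LYP-D3(BJ)/def2-SVP in the gas phase that comes to 31.7 kcal/mol.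

Next thing to look at is the product end, where the five-membered heterocycle is closing and the two contacts approach ordinary single-bond distances: at 98% of the stretch of the path in which the bonds change the electronic energy at B3LYP-D3(BJ)/def2-SVP in the gas phase is 1.2 kcal/mol above the complex of the two partners, with O4-C5 at 1.57 Å (bond order 0.84), N7-C6 at 1.52 Å (0.95).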